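`[CH3:7][c:8]1[c:4]([cH:3]cc(c1)C)-[c:1]1[n:2]c(SC)nc2[c:6]1c([C:5]#N)c[nH]2`
`[c:14]12[c:17](-[c:12]3[c:11](c(C(N[C@H](c4noc(C)c4)C)=O)[nH][cH:10]3)C)[n:16]n(C)c1cc(C(F)(F)F)c[cH:15]2`

A: The bond that turns is a single bond between two aromatic rings, C4-C1 in `[CH3:7][c:8]1[c:4]([cH:3]cc(c1)C)-[c:1]1[n:2]c(SC)nc2[c:6]1c([C:5]#N)c[nH]2`, molecule A, and C17-C12 in `[c:14]12[c:17](-[c:12]3[c:11](c(C(N[C@H](c4noc(C)c4)C)=O)[nH][cH:10]3)C)[n:16]n(C)c1cc(C(F)(F)F)c[cH:15]2`, molecule B.

B: OrbMol v2 (a neural network potential) supplied coordinates and energies.

A: Good, but the drawings come first. The step, each time, is a rotation around the bond that joins two aromatic rings, through the plane.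

B: Each axis has a methyl-bearing ring on one side and a fused ring system on the other. What differs there?

A: The first drawing joins a benzene ring to a pyrimidine ring, while the second joins a pyrrole ring to a pyrazole ring.

B: These molecules differ in more than the groups next to the axis.

A: Yes, the first carries a methylthio group on its pyrimidine ring, and the second carries a trifluoromethyl group on its benzene ring and an amide chain on its pyrrole ring.

B: Then walk through the first one, edge by edge.

A: Of the four atoms beside the axis of molecule A, C6 belongs to a fused ring, N2 is bare, C8 bears a methyl group and C3 bears a hydrogen. C5, the nitrile carbon, hangs from the ring atom beside C6.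

B: And on the way over?

A: At the transition state C8 of molecule A faces N2 and C3 faces C6. The angle between the two ring planes of molecule A reads 0° in the transition state, against about 50° in the form it leaves and about 50° in the form it reaches. The torsion angle C8-C4-C1-C6 of molecule A measures 180° in the transition state. Where C8 of molecule A passes N2, H7···N2 closes to 2.49 Å at the saddle. At the transition state, where C3 of molecule A meets C6, H3···C5 is down to 2.07 Å. The angle C8-C4-C1 of molecule A moves from 122° through 123° at the transition state to 122°. C4-C1 of molecule A is 1.48 Å in the form it leaves, 1.49 Å in the transition structure and 1.48 Å in the form it reaches.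

B: Now the second one, read the same way.

A: Around C17-C12 of molecule B, C11 bears a methyl group, C10 bears a hydrogen, C14 belongs to a fused ring and N16 is bare. At the saddle point C14 of molecule B faces C10 and N16 faces C11. At the transition state the twist about C17-C12 of molecule B comes to 0°; it is about 35° in the form it leaves and about 35° in the form it reaches. On the edge where C14 of molecule B faces C10, the closest contact at the saddle point is H15···H10 at 2.01 Å.

B: The potential imitates ωB97M-V/def2-TZVPD.

A: That covers the method, and one caution remains.

B: One way over the top was found per molecule, and others may exist.

A: Noted, and now the energies. Barriers start from the starting form, as gas-phase electronic energy.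

B: The computation shows a climb of 7.5 kcal/mol to the saddle point for molecule A and a 1.6 kcal/mol barrier for molecule B.

A: A single starting conformer stands behind each barrier.

B: And the two ends of each path?

A: The end minus the start of molecule A is 0.1 kcal/mol, too little to call one the lower. The end minus the start of molecule B comes to 0.0 kcal/mol, and the two count as level.

B: And the two barriers, set side by side?

A: From molecule B to molecule A the barrier goes up by 5.9 kcal/mol.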